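`CC[C:3]#[N+:6][O-:5].CC[C:7]#[C:9]C>>CC[c:3]1[n:6][o:5][c:7](CC)[c:9]1C`

`[CH:3]#[N+:6][O-:5].CC[C:7]#[C:9]C>>CC[c:7]1[o:5][n:6][cH:3][c:9]1C`

Taken from left to right as drawn, each of the two reactions is a 1,3-dipolar cycloaddition of a nitrile oxide to an alkyne.

The single change between the two structures is the group on C3: the ethyl member carries an ethyl group there, the hydrogen member a hydrogen atom. On the left-hand side of each reaction stand two separate molecules. One is the nitrile oxide, a chain of C3, N6 and O5 with a triple bond between C3 and N6, a positive formal charge on N6 and a negative formal charge on O5. The other, in both members, is the alkyne, whose triple bond joins C7 and C9. On the right-hand side stands one molecule with a ring of five atoms, running C3, N6, O5, C7, C9 and back to C3. In both reactions two bonds are new on the right-hand side, C3-C9 and O5-C7, and they close this ring. The triple bonds between C3 and N6 and between C7 and C9 are gone, the same atom pairs being joined by ring bonds, and the two formal charges are gone as well. The changed group sits on C3, an atom whose bonds change, on both sides: on the left-hand side on a carbon of the nitrile oxide triple bond, on the right-hand side on a ring carbon bearing the new bond C3-C9.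

Neither the kind of energy nor the level changes: each number is an electronic reaction energy at B3LYP-D3(BJ)/def2-SVP; in the solvent model no structure is relaxed again: reactants and products stand as optimised in the gas phase; lower means more negative or less positive, and a lower member is named only where the two differ by more than 1.0 kcal/mol; a reaction energy is, for both members, the difference between the separate, relaxed molecules of the two sides, left-hand side subtracted from right-hand side. Taken in the gas phase, the reaction energy is -79.5 kcal/mol in the ethyl member's case and -80.2 kcal/mol in the hydrogen member's; neither is named as the lower, since 0.7 kcal/mol is too close to call. The ethyl member has a reaction energy of -77.6 kcal/mol in a conductor-like polarizable continuum model of acetonitrile, the hydrogen member one of -78.8 kcal/mol, so that the hydrogen member lies 1.2 kcal/mol lower. The hydrogen member's reaction energy less the ethyl member's equals the energy of an exchange on paper, in which the hydrogen member's reaction runs forwards and the ethyl member's backwards. The step from the gas phase to the conductor-like model of acetonitrile changes the reaction energy of the ethyl member by +1.9 kcal/mol and that of the hydrogen member by +1.4 kcal/mol; the difference between the two changes by 0.5 kcal/mol, from -0.7 kcal/mol to -1.2 kcal/mol. Within the class (101 counted pairs from 82 reactions), the median sizes are 2.1 kcal/mol for the shift of a reaction energy and 0.4 kcal/mol for the change of a difference; in eight pairs out of ten the change stays at 0.9 kcal/mol or less; for the 61 pairs that can be ranked in the gas phase, the ranking in the conductor-like model of acetonitrile is the same in 55, reversed in none and too close to call in 6; this pair is one of the pairs counted for the class. On a further pair from this class, the difference in the conductor-like model of acetonitrile can be put equal to the one in the gas phase, a rule that is off by 0.9 kcal/mol or less eight times out of ten; the lower member stays the lower in 55 of 61 pairs that can be ranked; single reaction energies are shifted at least twice as much, 2.1 kcal/mol against 0.4 kcal/mol in the median; the accuracy of the continuum model is not what these counts test. For this pair the rule is off by 0.5 kcal/mol, a miss within the 0.9 kcal/mol that covers eight pairs in ten; and a ranking is possible in the conductor-like model of acetonitrile (the hydrogen member lower) but not in the gas phase.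

How often such an estimate holds was counted on some computed cases of the class; for further cases it may hold less often.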